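`Cc1ccc(/[CH:6]=[S+:3]/[O-:8])cc1.FC(F)(F)[C:7]#[CH:1]>>Cc1ccc([C@H:6]2[S:3][O:8][CH:1]=[C:7]2C(F)(F)F)cc1`

`CC(C)/[CH:6]=[S+:3]/[O-:8].FC(F)(F)[C:7]#[CH:1]>>CC(C)[C@H:6]1[S:3][O:8][CH:1]=[C:7]1C(F)(F)F`

One class holds both reactions shown: taken from left to right as drawn, either one is a 1,3-dipolar cycloaddition of a sulfine (a thiocarbonyl oxide) to an alkyne.

One group separates the two structures: the 4-methylphenyl member carries a 4-methylphenyl group at the position where the isopropyl member carries an isopropyl group. The left-hand side of each reaction holds two molecules. One is the sulfine, in which C6 is double-bonded to S3, S3 bears a formal positive charge, and the O8 bonded to S3 bears a formal negative charge; C6 also holds one hydrogen and the varied group. The other molecule, the same in both members, is a terminal alkyne: C7 is triple-bonded to C1, C1 holds a hydrogen, and C7 holds a trifluoromethyl group. The right-hand side of each reaction holds one molecule, a ring of five atoms running C6, S3, O8, C1, C7 and back to C6.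

In both members, the new bonds C6-C7 and O8-C1 form. C6-S3 drops to a single bond. C7-C1 is triple on the left-hand side and double on the right-hand side. The formal charges on S3 and O8 are gone.

The varied group is bonded directly to C6, an atom whose bonds change, on both sides of each reaction. In the 4-methylphenyl member a benzene ring carbon is the point of attachment, and the methyl group stands at the opposite end of that ring. In the isopropyl member the point of attachment is the central carbon of the group, which holds two methyl groups.

Only the medium changes; the reaction energies stay electronic and at B3LYP-D3(BJ)/def2-SVP; for both members the reaction energy is taken between the separate, relaxed molecules of the two sides, right-hand side less left-hand side; the four numbers rest on the structures optimised in the gas phase; lower means more negative or less positive, and a lower member is named only where the two differ by more than 1.0 kcal/mol.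

In the gas phase, -69.7 kcal/mol is computed as the reaction energy of the 4-methylphenyl member, -75.5 kcal/mol as that of the isopropyl member: a difference of 5.8 kcal/mol, and the isopropyl member lies lower.

In a conductor-like polarizable continuum model of acetonitrile the 4-methylphenyl member shows a reaction energy of -65.6 kcal/mol, the isopropyl member one of -70.6 kcal/mol; the two differ by 5.0 kcal/mol, with the isopropyl member the lower.

Subtracting the 4-methylphenyl member's reaction energy from the isopropyl member's gives the energy of a formal exchange: the isopropyl member's reaction forwards, the 4-methylphenyl member's backwards.

As the medium changes, the 4-methylphenyl member's reaction energy shifts by +4.1 kcal/mol, the isopropyl member's by +4.9 kcal/mol; with its sign, the difference is -5.8 kcal/mol before and -5.0 kcal/mol after the change, 0.8 kcal/mol apart.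

Within the class (566 counted pairs from 461 reactions), the median shift of a reaction energy is 4.7 kcal/mol in size, the median change of a difference 0.5 kcal/mol; eight in ten differences change by 1.0 kcal/mol or less; a lower member can be named in the gas phase in 435 pairs: in the conductor-like model of acetonitrile the same member is lower in 411, the other in 1, and the call is too close in 23; this pair was itself counted.

For one more pair from the class, the difference in the gas phase is kept as the estimate in the conductor-like model of acetonitrile, with 1.0 kcal/mol either way covering eight cases out of ten; the lower member stays the lower in 411 of 435 pairs that can be ranked; single reaction energies are shifted at least twice as much, 4.7 kcal/mol against 0.5 kcal/mol in the median; the counts compare one setting with the other and give no verdict on the continuum model.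

In this pair the difference changes by 0.8 kcal/mol, within the rule's 1.0 kcal/mol; the ranking is the same both times: the isopropyl member lies lower in the gas phase and in the conductor-like model of acetonitrile.

How often such an estimate holds was counted on some computed cases of the class; for further cases it may hold less often.

A basis as small as def2-SVP describes oxidised sulfur poorly. The gas-phase reaction energies are better taken from ωB97M-V/def2-TZVP, which on the same geometries gives -59.1 kcal/mol for the 4-methylphenyl member and -61.2 kcal/mol for the isopropyl member.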